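What sits on and next to the atoms that react? The step is drawn as `C[C@H:9]1[CH:2]=[C:1](c2cc(F)cc(F)c2)[CH2:8][C:5]1=[O:3]>>C/[CH:9]=[CH:2]/[C:1](c1cc(F)cc(F)c1)=[CH2:8].[C-:5]#[O+:3]`. C9 carries a methyl group and one hydrogen, and it is a stereocentre as drawn. C8 is a methylene carbon with two hydrogens and no other group. C5 is the carbonyl carbon, double-bonded to O3, and it carries no hydrogen. C2 carries one hydrogen. C1 carries an aryl group, a phenyl ring with a fluorine on each of its two meta positions. The methyl group therefore stands directly on a neighbour of the carbonyl carbon, while the aryl group stands on C1, the neighbour of C8.

The step drawn here, read from left to right, is a cheletropic loss of carbon monoxide from a cyclic ketone to a diene.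

How are these atoms linked in the reactant? The reactant is a cyclic ketone whose ring is made of five carbons. Going round it, the order is C5, C9, C2, C1, C8 and back to C5. The ring holds one carbon-carbon double bond, between C2 and C1. C9 separates that double bond from the carbonyl carbon on one side, and C8 separates it on the other.

Which bonds break? There are two, C9-C5 and C8-C5, and both are single bonds to the carbonyl carbon. Once both are gone, C5 leaves the ring with only O3 attached. No bond forms between atoms that were apart.

What becomes of the four carbons left behind? C9, C2, C1 and C8 stay linked as an open chain. C9-C2 rises to a double bond. C1-C8 rises to a double bond. C2-C1 drops to a single bond. The one double bond in the middle of the chain thus gives way to two double bonds at its ends, and the product is the diene `[CH2:8]=[C:1](/[CH:2]=[CH:9]/C)c1cc(F)cc(F)c1`. In it, C9 still bears the methyl group and is no longer a stereocentre, C1 still bears the aryl group, and C8 is a methylene end.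

What becomes of the carbonyl group? C5-O3 rises to a triple bond, and the drawn product `[C-:5]#[O+:3]` has formal charges on C5 and O3.

How far have the two breaking bonds come at the saddle point, and where does this step stand among its like?

At B3LYP-D3(BJ)/def2-SVP in the gas phase: electronic energies, counted from the minimum at the reactant end of the path; a bond's progress is the share made of its change in Wiberg bond order between the path's two ends. 52.7 kcal/mol up to the saddle point, +29.1 kcal/mol from end to end of the path. The saddle point has C9-C5 at 2.19 Å (bond order 0.36) and C8-C5 at 2.05 Å (bond order 0.45). 58%: so far, on the mean, the two breaking bonds have come at the saddle point; over 333 steps of the class, computed alike, the median is 58%, and the middle eight tenths run from 56% to 60%: this step lies inside that span. Halved at the median of their reaction energies, +28.4 kcal/mol, these steps show a median of 57% at the saddle points of the less uphill half and of 58% in the other half: within a point of each other: in this class the two halves do not part; this step is of the more uphill half. The 87 classes computed alike, cut in three by their median reaction energies: in the most downhill third (-107.9 kcal/mol to -31.5 kcal/mol) the classes' saddle points lie at a median of 27%, in the middle third at 39%, in the third at the uphill end (-9.5 kcal/mol to +39.7 kcal/mol) at 51%; this step's class, at +28.4 kcal/mol, is of the last third; for related steps textbooks know this direction, the more downhill the earlier the saddle point, as the Hammond postulate. On a next step of this step's class allow for 2 points to either side of the class's median: eight of ten or more of its steps lie within that. B3LYP-D3(BJ)/def2-SVP puts this step's reaction energy too high: on the same geometries ωB97M-V/def2-TZVP gives +24.1 kcal/mol. At ωB97M-V/def2-TZVP the median reaction energy for this step's class would be about +24 kcal/mol in place of +28.4 kcal/mol.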